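I read the drawing: `C/[CH:2]=[CH:9]/[CH:3]=[CH:4]/C.c1coc([CH:7]=[O:5])n1>>C[C@@H:2]1[CH:9]=[CH:3][C@H:4](C)[O:5][C@@H:7]1c1ncco1`. C2 and C4 each carry a methyl group. C7 is the aldehyde carbon, O5 is its oxygen, and C7 also bears the oxazole ring. C9 and C3 are the inner carbons of the chain and bear no substituent. As drawn, from left to right, this step is a hetero-Diels-Alder reaction of a diene with a heterodienophile. I commit to the bonds. C2-C7 forms and C4-O5 forms. C7-O5 drops to a single bond, C2-C9 and C3-C4 drop to single bonds, and C9-C3 rises to a double bond. The reacting atoms make a ring of six at the transition state, and that transition state is endo.

How high should the barrier be? The forecaster reasoned that the methyl groups would make the chain a reasonable donor. It thought they would also get in the way at C2 and C4. The forecaster judged the carbonyl partner only weakly activated. It reasoned that the oxazole would lower the acceptor orbital only somewhat. The forecaster argued that an uncatalysed carbonyl partner would be sluggish because its double bond is strong.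

What should the step release? The forecaster reasoned that two pi bonds would become two sigma bonds, one of them a carbon-oxygen single bond. It expected the chain to give up its conjugation. It expected a step clearly downhill yet less so than an all-carbon one.

Now I need a number. Here the level is ωB97M-V/def2-TZVP//B3LYP-D3(BJ)/def2-SVP in the gas phase, energies are told in electronic energy and a barrier is measured from the separated molecules, save where something else is named. For this saddle point the calculation arrives at a barrier of 18.9 kcal/mol in electronic energy above the separated molecules at ωB97M-V/def2-TZVP//B3LYP-D3(BJ)/def2-SVP in the gas phase. The blind forecast of 30.0 kcal/mol for the barrier in electronic energy above the separated molecules at ωB97M-V/def2-TZVP//B3LYP-D3(BJ)/def2-SVP in the gas phase proved 11.1 kcal/mol too high.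

I take the kinds of energy one at a time. With zero-point energy I have a barrier of 20.7 kcal/mol in electronic energy with zero-point energy above the separated molecules at ωB97M-V/def2-TZVP//B3LYP-D3(BJ)/def2-SVP in the gas phase. Enthalpy comes next, and I write a barrier of 19.9 kcal/mol in enthalpy above the separated molecules at ωB97M-V/def2-TZVP//B3LYP-D3(BJ)/def2-SVP in the gas phase. Free energy follows with a barrier of 33.4 kcal/mol in free energy (harmonic, 1 atm) above the separated molecules at ωB97M-V/def2-TZVP//B3LYP-D3(BJ)/def2-SVP in the gas phase. The treatment of low modes after Grimme gives each vibration an entropy between that of a harmonic oscillator and that of a free rotor, closer to the rotor the softer the vibration, and it leaves zero-point energy and enthalpy harmonic. That treatment leaves me with a barrier of 34.3 kcal/mol in free energy (low modes after Grimme, 1 atm) above the separated molecules at ωB97M-V/def2-TZVP//B3LYP-D3(BJ)/def2-SVP in the gas phase.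

Now I change the standard state. In the harmonic count I write down a barrier of 31.6 kcal/mol in free energy (harmonic, 1 M) above the separated molecules at ωB97M-V/def2-TZVP//B3LYP-D3(BJ)/def2-SVP in the gas phase. The Grimme treatment answers with a barrier of 32.4 kcal/mol in free energy (low modes after Grimme, 1 M) above the separated molecules at ωB97M-V/def2-TZVP//B3LYP-D3(BJ)/def2-SVP in the gas phase.

Where does the count start? So far it has started at the separated molecules. Now I start it at the complex of the two partners, the minimum at the reactant end of the path. I commit to a barrier of 21.0 kcal/mol in electronic energy above the complex of the two partners at ωB97M-V/def2-TZVP//B3LYP-D3(BJ)/def2-SVP in the gas phase. For free energy I take a barrier of 25.8 kcal/mol in free energy (harmonic, 1 atm) above the complex of the two partners at ωB97M-V/def2-TZVP//B3LYP-D3(BJ)/def2-SVP in the gas phase. The Grimme treatment brings a barrier of 24.3 kcal/mol in free energy (low modes after Grimme, 1 atm) above the complex of the two partners at ωB97M-V/def2-TZVP//B3LYP-D3(BJ)/def2-SVP in the gas phase.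

Where does the step lead? I note a reaction energy that comes to -17.4 kcal/mol in electronic energy between the minima at the two ends of the path at B3LYP-D3(BJ)/def2-SVP in the gas phase. I also find a reaction energy that comes to -22.4 kcal/mol in electronic energy between the minima at the two ends of the path at ωB97M-V/def2-TZVP//B3LYP-D3(BJ)/def2-SVP in the gas phase. Then comes a reaction energy that comes to -27.7 kcal/mol in electronic energy between the separate, relaxed molecules of the two sides at ωB97M-V/def2-TZVP//B3LYP-D3(BJ)/def2-SVP in the gas phase. The blind forecast of -14.0 kcal/mol for the reaction energy in electronic energy between the separate, relaxed molecules of the two sides at ωB97M-V/def2-TZVP//B3LYP-D3(BJ)/def2-SVP in the gas phase proved 13.7 kcal/mol too high.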